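`C[C:6]#[N+:1][O-:3].c1ccc([C:7](c2ccccc2)=[S:5])cc1`

The ring of reacting atoms at the saddle point of this step has five members, C6, N1, O3, C7 and S5, and the reaction as drawn is `C[C:6]#[N+:1][O-:3].c1ccc([C:7](c2ccccc2)=[S:5])cc1>>C[C:6]1=[N:1][O:3][C:7](c2ccccc2)(c2ccccc2)[S:5]1`. As drawn, from left to right, this step is a 1,3-dipolar cycloaddition of a nitrile oxide to a thiocarbonyl group.

The nitrile oxide `C[C:6]#[N+:1][O-:3]` carries three of these atoms as an unbranched chain: C6 is joined to N1 by a triple bond, and N1 is joined to O3 by a single bond. As drawn, N1 bears a formal positive charge and O3 a formal negative charge. C6 bears a methyl group, the one substituent on the chain. N1 has no neighbours beyond C6 and O3, and O3 is terminal, bonded to N1 alone.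

The thiocarbonyl partner `[S:5]=[C:7](c1ccccc1)c1ccccc1` supplies the other two atoms, C7 and S5, joined by a double bond. C7 bears two phenyl groups, so each phenyl ring is attached directly to a reacting atom. S5 is terminal, bonded to C7 alone. No reacting atom of either partner carries a hydrogen.

The two partners are linked at both ends of the chain. C6-S5 forms at one end and O3-C7 forms at the other: the sulfur goes to the carbon of the nitrile oxide, and the oxygen goes to the carbon that bears the phenyl groups. These are the two bonds that form, and no bond is lost. S5-C7 drops to a single bond, and C6-N1 goes from the triple bond drawn to a double bond. N1-O3 is drawn as a single bond on both sides of the arrow. The formal charges on N1 and O3 are absent from the product as drawn.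

The product `C[C:6]1=[N:1][O:3][C:7](c2ccccc2)(c2ccccc2)[S:5]1` is a ring in which C7 holds both O3 and S5. The methyl group stays on C6, which has two neighbours in the nitrile oxide and three in the product. Both phenyl groups stay on C7, which goes from three neighbours to four. The drawings give the two ends of the path; the state of C6-S5 and O3-C7 between those ends lies outside them.

At B3LYP-D3(BJ)/def2-SVP in the gas phase: electronic energies, counted from the complex of the two partners; a bond's progress is the share made of its change in Wiberg bond order between the path's two ends. 11.0 kcal/mol is the barrier, -23.3 kcal/mol the reaction energy. The saddle point has C6-S5 at 2.35 Å (bond order 0.33) and O3-C7 at 2.49 Å (bond order 0.17). There the two forming bonds have come 24% of their way on the mean; in its class, 64 steps computed alike, the median is 23% and eight of ten lie between 18% and 24%: this step lies at the upper edge of that span, within a point of its end. These steps split at their median reaction energy, -35.4 kcal/mol: the more downhill half has its saddle points at a median of 20%, the other half at 24%: in this class the bonds have come less far at the saddle points of the more downhill steps; this step is of the less downhill half. Beside two other classes computed alike, from the most downhill on, each with its median reaction energy and the median of how far the bonds have come at its saddle points: this step's own class, 64 steps: -35.4 kcal/mol, 23%; 34 steps of the kind a Diels-Alder reaction of a 2-pyrone with an alkene: -13.6 kcal/mol, 40%; 218 steps of the kind a [1,5]-sigmatropic shift of a silyl group around a cyclopentadiene ring: +1.8 kcal/mol, 51%. Within 5 points of the median of this step's class: there lie eight of ten or more of its steps, and so much a next step of the class has to allow for; less far the more downhill that next step is. For steps of this kind the more reliable ωB97M-V/def2-TZVP puts the reaction energy about 10 kcal/mol lower than B3LYP-D3(BJ)/def2-SVP does, which would make it about -33 kcal/mol for this step. At ωB97M-V/def2-TZVP the median reaction energy for this step's class would be about -45 kcal/mol in place of -35.4 kcal/mol. At ωB97M-V/def2-TZVP the median reaction energy for the Diels-Alder reaction of a 2-pyrone with an alkene would be about -21 kcal/mol in place of -13.6 kcal/mol.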